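Two new bonds have to be made in `C1CC[C:2](=[CH2:9])[C:8](=[CH2:3])C1.FC[CH:6]=[O:1]>>FC[C@@H:6]1[CH2:3][C:8]2=[C:2](CCCC2)[CH2:9][O:1]1`: C3-C6 and C9-O1. C3 and C9 are the two methylene ends of the diene, and they sit on C8 and C2, which already belong to a six-membered carbon ring. C6 and O1 are the carbon and oxygen of the aldehyde group. C6-O1 drops to a single bond, as do C3-C8 and C2-C9, while C8-C2 rises to a double bond. The fluoromethyl group stays on C6, which is a stereocentre in the product as drawn. A new six-membered ring closes, and it holds O1.

The step drawn here, read from left to right, is a hetero-Diels-Alder reaction of a diene with a heterodienophile.

How high is the climb to the saddle point, and from what starting point is it counted? Does that figure stay put when the energy method changes? Where does the path end up? One saddle point can be handed to a chemist as several numbers, all correct, so I settle the convention at the start: unless the sentence names something else, read every energy as electronic energy at ωB97M-V/def2-TZVP on geometries from B3LYP-D3(BJ)/def2-SVP in the gas phase and every barrier as measured from the separated molecules. The path computed for this step runs through the exo saddle point.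

The calculation finds a 22.0 kcal/mol barrier at ωB97M-V/def2-TZVP//B3LYP-D3(BJ)/def2-SVP in the gas phase, in electronic energy, above the separated molecules for this ring closure. The diene and the aldehyde can also sit together as a complex at the reactant end of the path, and that minimum is a starting point of its own. Counted from it, the same saddle point carries a 27.8 kcal/mol barrier at ωB97M-V/def2-TZVP//B3LYP-D3(BJ)/def2-SVP in the gas phase, in electronic energy, above the complex of the two partners.

How far apart do the two zeros lie with the method used for the geometries? Counted from the complex of the two partners the barrier in electronic energy at B3LYP-D3(BJ)/def2-SVP in the gas phase is 9.1 kcal/mol higher than counted from the separated molecules. One caution: in a basis of this size each partner borrows the other's basis functions once the two are close, which lowers the complex and the transition state by a few kcal/mol against the separated molecules (basis-set superposition).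

Now for the next question. Keep the saddle point and the minima where they are, and change only the way the energy is worked out. Side by side, the barrier in electronic energy above the separated molecules in the gas phase, always with the saddle point and the minima on both sides as optimised at B3LYP-D3(BJ)/def2-SVP, comes to 15.0 kcal/mol at B3LYP-D3(BJ)/def2-SVP, 14.3 kcal/mol at B3LYP-D3(BJ)/6-31G(d), 23.1 kcal/mol at ωB97X-D/def2-TZVP and 22.0 kcal/mol at ωB97M-V/def2-TZVP. Set beside the geometry's own method, in electronic energy in the gas phase, the change from B3LYP-D3(BJ)/def2-SVP to ωB97X-D/def2-TZVP//B3LYP-D3(BJ)/def2-SVP raises the barrier, counted from the separated molecules, by 8.1 kcal/mol. Keeping the same functional, in electronic energy in the gas phase, the change from B3LYP-D3(BJ)/def2-SVP to B3LYP-D3(BJ)/6-31G(d)//B3LYP-D3(BJ)/def2-SVP moves the barrier, counted from the separated molecules, by 0.7 kcal/mol: the two values count as about the same.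

That leaves the far end of the path, with the new ring closed. The step has a reaction energy of -27.2 kcal/mol at ωB97M-V/def2-TZVP//B3LYP-D3(BJ)/def2-SVP in the gas phase, in electronic energy, between the minima at the two ends of the path. The optimisation itself gives a reaction energy of -25.3 kcal/mol at B3LYP-D3(BJ)/def2-SVP in the gas phase, in electronic energy, between the minima at the two ends of the path.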